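A: Start with the reactant as drawn, `C[O:6][C@@H:3](C)[N:1](C)[N:4](C)C`. C3 is a stereocentre that carries a methyl group, a hydrogen, the methoxy oxygen O6 and the nitrogen N1. N1 has its own methyl group and is tied to N4, the nitrogen of a dimethylamino group.

B: And the product, `CON(C)[C@@H](C)N(C)C`?

A: The link between C3 and N1 is still there, but the two groups on it have traded places. C3-O6 breaks and N1-O6 forms. N1-N4 breaks and C3-N4 forms. With labels the whole step is `C[O:6][C@@H:3](C)[N:1](C)[N:4](C)C>>C[O:6][N:1](C)[C@@H:3](C)[N:4](C)C`.

B: So C3, N1, O6 and N4 are the reacting atoms, a ring of four atoms at the transition state. What would one say from the drawing alone?

A: A forecaster who saw only the structures reasoned that swapping two groups across a saturated bond should be costly, since two sigma bonds would have to be partly broken at once with no pi system to help. It reasoned that the nitrogen-nitrogen bond would be the weak one and the carbon-oxygen bond the strong one. It therefore expected the nitrogen-nitrogen bond to give way ahead of the new nitrogen-oxygen bond.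

B: One continuous motion, in its view?

A: The forecaster pictured two stages through one saddle: the amine transfer was expected to come ahead, and the oxygen transfer would come second. It also thought the product should lie above the reactant, so that the transition state would sit toward the product side.

B: Then let us walk the path. Conventions before anything else.

A: On energies, unless something else is named, an energy here is an electronic energy at B3LYP-D3(BJ)/def2-SVP in the gas phase, and a barrier is counted from the minimum at the reactant end of the path. On bonding, bond orders are Wiberg bond orders in the IAO basis.

B: Where do the four atoms stand at the reactant end of the stretch?

A: Look at the two distances around C3 and the two around N1: 1% into the stretch of the path in which the bonds change, the electronic energy at B3LYP-D3(BJ)/def2-SVP in the gas phase stands at 32.2 kcal/mol above the minimum at the reactant end of the path; C3-N4 is 2.10 Å long (bond order 0.07), N1-O6 is 2.42 Å long (0.02), C3-O6 is 1.64 Å long (0.81), N1-N4 is 1.44 Å long (0.95).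

B: Next I would ask where the top of the path is.

A: In the calculation, the transition state lies at 49% of the stretch of the path in which the bonds change. On that position, the blind forecast that the transition state would be late does not hold: judged by how far the bond changes have come, the transition state is central.

B: How high is it?

A: The path's own summit corresponds to a barrier in electronic energy above the minimum at the reactant end of the path at B3LYP-D3(BJ)/def2-SVP in the gas phase that comes to 84.1 kcal/mol. A single point on the same geometry yields a barrier in electronic energy above the minimum at the reactant end of the path at ωB97M-V/def2-TZVP//B3LYP-D3(BJ)/def2-SVP in the gas phase that comes to 83.5 kcal/mol.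

B: And the number proposed from the drawing?

A: The blind forecast of 48.0 kcal/mol for the barrier in electronic energy above the minimum at the reactant end of the path at B3LYP-D3(BJ)/def2-SVP in the gas phase lies 36.1 kcal/mol under the calculated value.

B: Now the far side. What is there to look at around N1 once the summit is passed?

A: Keep all four distances in view again: 73% into the stretch of the path in which the bonds change, the electronic energy at B3LYP-D3(BJ)/def2-SVP in the gas phase stands at 68.3 kcal/mol above the minimum at the reactant end of the path; C3-N4 is 1.48 Å long (bond order 0.90), N1-O6 is 2.08 Å long (0.50), C3-O6 is 2.39 Å long (0.02), N1-N4 is 1.93 Å long (0.31).

B: Which of the changes can be put in sequence?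

A: For the bond broken at carbon and the bond broken at nitrogen, along the path C3-O6 changes before N1-N4. For the two new bonds, along the path N1-O6 lags behind C3-N4.

B: What about the two bonds at N1, the pair the drawing-board argument turned on?

A: Concerning that pair, the blind forecast that N1-N4 would change before N1-O6 along the path has the numbers leaning its way: past the summit they put N1-N4 ahead, though not by enough on every measure for a firm call.

B: Last question: is there any division of the path into parts?

A: As to its shape, the forecast that the path would run in two stages does not hold: the path runs in one stage.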